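`c1c[c:2]([N:4]=[N+:6]=[N-:3])[n:1]cc1C1OCCO1`

One bond has to be made, N1-N3, and no bond has to be broken outright. N1 is the ring nitrogen of the pyridine, and N3 is the terminal nitrogen of the azide group on the same molecule, so the step joins the end of a side chain to an atom of the ring that carries it. With the reacting atoms labelled, the whole change reads `c1c[c:2]([N:4]=[N+:6]=[N-:3])[n:1]cc1C1OCCO1>>c1c[c:2]2[n:4][n:6][n:3][n:1]2cc1C1OCCO1`.

The starting material is `[N-:3]=[N+:6]=[N:4][c:2]1ccc(C2OCCO2)c[n:1]1`, a pyridine ring with two groups on it: an azide group and a dioxolane ring. The pyridine ring has six atoms, one of them nitrogen. The azide group stands on C2, the ring carbon bonded directly to N1. Its three nitrogens make a chain: N4 is attached to C2, N6 is the central atom with the formal positive charge, and N3 is the terminal atom with the formal negative charge. N1 has two ring neighbours, C2 and an unlabelled carbon that carries only a hydrogen. The next ring carbon along from that one holds the dioxolane ring, attached through the ring carbon that lies between its two oxygens.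

In the same step that makes the new bond, C2-N4 gains double-bond character and N4-N6 loses double-bond character. N6-N3, drawn as a double bond in the azide group, stands in the product as a bond of the new ring.

The product is `c1c[c:2]2[n:4][n:6][n:3][n:1]2cc1C1OCCO1`, in which a five-membered ring of four nitrogens and one carbon is fused to the six-membered ring. The new ring runs C2, N4, N6, N3, N1 and back to C2, and the two rings share the bond between N1 and C2. All three azide nitrogens are now ring atoms, and the drawn product carries no formal charges. The dioxolane ring stays intact on the same carbon of the six-membered ring, two bonds from N1.

As drawn, this reaction is an azide-tetrazole ring closure; a card of that class is counted over 53 such reactions that we have computed ourselves, each with a path that joins its two ends; all of them start from a 2-azidopyridine with a group at position 5. At ωB97M-V/def2-TZVP//B3LYP-D3(BJ)/def2-SVP in the gas phase, all energies are electronic; a barrier counts from the minimum at the reactant end of the path. Eight of ten barriers of the card lie between 19.9 kcal/mol and 20.5 kcal/mol; the median is 20.2 kcal/mol. Tried on its own members, each left out in turn, the median of the others misses the calculated barrier by 0.2 kcal/mol on the mean; 100% of these estimates lie within two kcal/mol. The card's estimate for this reaction, made without it, comes to 20.2 kcal/mol. Calculated, the barrier is 19.7 kcal/mol. Against the card's middle eight tenths this barrier lies under the span's lower end. The estimate came out 0.5 kcal/mol too high, a miss larger than the card's mean error of 0.2 kcal/mol. At the saddle point, for N1-N3 eight of ten of the card's reactions have 1.97 Å to 1.98 Å, the card estimates 1.98 Å, and the calculation gives 1.99 Å. The saddle point is early, judged by how far the bond changes have come.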